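The forecaster thought of one exchange on seeing `C/[CH:2]=[CH:7]/[CH2:5][O:9]/[CH:1]=[CH:3]\c1ccc(C(F)(F)F)cc1>>C[C@H:2]([CH:7]=[CH2:5])[C@@H:3](c1ccc(C(F)(F)F)cc1)[CH:1]=[O:9]`: a carbon-carbon pi bond should give way to a carbon-oxygen pi bond. As drawn, from left to right, this step is a Claisen-type [3,3]-sigmatropic rearrangement of an allyl vinyl or allyl aryl ether, sulfide or amine.

What can be read off the drawing before anything is estimated? O9 is joined to C1 and to C5. C1 is doubly bonded to C3, which carries the aryl ring with its trifluoromethyl group. C5 leads through C7 to the double bond at C2, which carries a methyl group. The bond C3-C2 must form and the bond O9-C5 must break.

What, then, has to be known? The height of the barrier, the two distances at the transition state, and the position of that transition state on the path. The forecaster reasoned that the exchange of pi bonds would make the step strongly exothermic. It concluded that the transition state should lie on the reactant side of centre, and so be early. The forecaster assumed that O9-C5 would be broken further than C3-C2 would be formed. It reasoned that charge or radical character would then gather at C3, where the aryl ring should spread it. That ring was expected to lower the barrier somewhat below that of the bare parent ether. The same ring was expected to favour a loose arrangement with a long forming bond. For the geometry, the forecaster pictured O9-C5 clearly stretched and C3-C2 still long.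

Now the calculation, and the carbons that must join. In the product they stand at a C3-C2 distance of 1.57 Å at the product end of the path. The transition state places them at a C3-C2 distance of 2.52 Å at the transition state. The forecast of 2.28 Å for C3-C2 came out 0.24 Å too short.

And the bond that must break? The reactant has an O9-C5 distance of 1.43 Å at the reactant end of the path. The transition state has an O9-C5 distance of 2.07 Å at the transition state. The forecast of 1.96 Å for O9-C5 came out 0.11 Å too short, which counts as a hit.

Is this structure a true saddle point on one unbroken path? The optimised geometry has a single imaginary frequency of 322i cm-1, and the path has a single stage. Its six reacting atoms form a ring in the chair shape. Which motion carries the imaginary mode? Of the stretching of the two forming and breaking bonds in the imaginary mode, O9-C5 makes up 62%.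

Distances need a second measure beside them, and that measure needs defining: by bond order is meant the Wiberg bond order in the IAO basis, by charge the IAO charge, at B3LYP-D3(BJ)/def2-SVP. How far has each bond come? The transition state has a C3-C2 bond order of 0.24 at the transition state and an O9-C5 bond order of 0.32. C3-C2 stands at 25% of its change in bond order, and O9-C5 stands at 65% of its change in bond order. On average the two forming and breaking bonds stand at 45% of their change in bond order. The blind forecast that the transition state would be early does not hold: the saddle point is central.

What of the remaining bonds of the ring? In the drawing, C1-O9 and C5-C7 rise to a double bond, while C3-C1 and C7-C2 drop to a single bond. The transition state has a C1-O9 bond order of 1.47 at the transition state and a C5-C7 bond order of 1.46. Beside them stand a C3-C1 bond order of 1.41 and a C7-C2 bond order of 1.48.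

One question remains, the energy, and its terms must be stated: the level is ωB97M-V/def2-TZVP//B3LYP-D3(BJ)/def2-SVP in the gas phase, the energies are given in electronic energy and a barrier is counted from the reactant at its lowest located minimum, unless something else is named. Where does the step end? It comes to a reaction energy of -12.9 kcal/mol at ωB97M-V/def2-TZVP//B3LYP-D3(BJ)/def2-SVP in the gas phase, in electronic energy, between the reactant and the product, each at its lowest located minimum. Does a continuum medium move the climb? The barrier, counted from the reactant at its lowest located minimum, moves by 0.1 kcal/mol on the way from the gas phase into the SMD (solvation model based on density) continuum model of acetonitrile, at B3LYP-D3(BJ)/def2-SVP, in electronic energy: the two values count as about the same. How high is the climb across the functionals? The barrier in electronic energy above the reactant at its lowest located minimum in the gas phase, always with the saddle point and the minima on both sides as optimised at B3LYP-D3(BJ)/def2-SVP, comes to 23.6 kcal/mol at B3LYP-D3(BJ)/def2-SVP, 29.9 kcal/mol at M06-2X/6-311+G(d,p), 31.0 kcal/mol at M06-2X/6-31G(d), 27.4 kcal/mol at PBE0-D3(BJ)/def2-SVP and 30.2 kcal/mol at ωB97M-V/def2-TZVP. The blind forecast of 25.0 kcal/mol for the barrier in electronic energy above the reactant at its lowest located minimum at ωB97M-V/def2-TZVP//B3LYP-D3(BJ)/def2-SVP in the gas phase came out 5.2 kcal/mol too low.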